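`C[S@:3](=[N:2]C(=O)c1ccco1)[CH:4]1CCC[CH2:7]1`

Look first at what sits around the sulfur. S3 carries a methyl group, a double bond to N2, and C4 of a cyclopentane ring. N2 bears an acyl group whose carbonyl stands on a furan ring. C7 is the ring neighbour of C4, and it carries H7. Here is the reaction as drawn: `C[S@:3](=[N:2]C(=O)c1ccco1)[CH:4]1CCC[CH2:7]1>>C[S:3][NH:2]C(=O)c1ccco1.C1C[CH:4]=[CH:7]C1`. What has to change? The bond H7-N2 forms, while H7-C7 and C4-S3 break; N2-S3 drops to a single bond, and C4-C7 rises to a double bond.

The step drawn here, read from left to right, is a syn elimination of a sulfilimine over five centres, the nitrogen taking the beta hydrogen, giving an alkene and a sulfenamide.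

What would you expect from the structures alone? The forecaster reasoned that the acyl group on N2 would lower the basicity of that nitrogen. It thought that the same group would also weaken C4-S3 and favour departure. The forecaster judged that the small ring would offer a cis hydrogen on C7 at low torsional cost. The forecaster inferred a figure for the barrier from these points. The forecaster reasoned that the loss of H7-C7 and C4-S3 would be roughly balanced by the gain of H7-N2 and the new pi bond between C4 and C7. It concluded that the step should end on the uphill side in electronic energy.

So how high is the saddle point? One thing before any energy: what follows is electronic energy at ωB97M-V/def2-TZVP on geometries from B3LYP-D3(BJ)/def2-SVP in the gas phase, with each barrier counted from the reactant at its lowest located minimum, wherever nothing else is named. On that footing the calculation gives a barrier that comes to 32.4 kcal/mol above the reactant at its lowest located minimum, in electronic energy at ωB97M-V/def2-TZVP//B3LYP-D3(BJ)/def2-SVP in the gas phase. The blind forecast of 27.0 kcal/mol for the barrier in electronic energy above the reactant at its lowest located minimum at ωB97M-V/def2-TZVP//B3LYP-D3(BJ)/def2-SVP in the gas phase lies 5.4 kcal/mol under the calculated value.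

From where do you count? The minimum at the reactant end of the path is a starting point of its own, and counting from it you get a barrier that comes to 32.2 kcal/mol above the minimum at the reactant end of the path, in electronic energy at ωB97M-V/def2-TZVP//B3LYP-D3(BJ)/def2-SVP in the gas phase.

Now keep the structures and change the method. Level after level on the same structures (the saddle point and the minima on both sides, from B3LYP-D3(BJ)/def2-SVP), the barrier in electronic energy above the reactant at its lowest located minimum in the gas phase reads 20.8 kcal/mol at B3LYP-D3(BJ)/def2-SVP, 27.5 kcal/mol at ωB97X-D/6-311+G(d,p), 30.6 kcal/mol at ωB97X-D/def2-TZVP and 32.4 kcal/mol at ωB97M-V/def2-TZVP. What does each change amount to against the geometry's own level? In electronic energy in the gas phase, the change from B3LYP-D3(BJ)/def2-SVP to ωB97X-D/6-311+G(d,p)//B3LYP-D3(BJ)/def2-SVP raises the barrier, counted from the reactant at its lowest located minimum, by 6.7 kcal/mol. Next to that, in electronic energy in the gas phase, the change from B3LYP-D3(BJ)/def2-SVP to ωB97X-D/def2-TZVP//B3LYP-D3(BJ)/def2-SVP raises the barrier, counted from the reactant at its lowest located minimum, by 9.8 kcal/mol.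

And if you put a continuum around the molecule? Going from the gas phase to a conductor-like polarizable continuum model of toluene at B3LYP-D3(BJ)/def2-SVP, in electronic energy, raises the barrier, counted from the reactant at its lowest located minimum, by 1.3 kcal/mol. With the second model of that medium, going from the gas phase to the SMD (solvation model based on density) continuum model of toluene at B3LYP-D3(BJ)/def2-SVP, in electronic energy, moves the barrier, counted from the reactant at its lowest located minimum, by 0.6 kcal/mol: the two values count as about the same. Now the polar medium. Going from the gas phase to a conductor-like polarizable continuum model of acetonitrile at B3LYP-D3(BJ)/def2-SVP, in electronic energy, raises the barrier, counted from the reactant at its lowest located minimum, by 2.3 kcal/mol. Its companion model completes the set: going from the gas phase to the SMD (solvation model based on density) continuum model of acetonitrile at B3LYP-D3(BJ)/def2-SVP, in electronic energy, raises the barrier, counted from the reactant at its lowest located minimum, by 2.0 kcal/mol.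

Where does the step lead?

The step has a reaction energy that comes to -6.9 kcal/mol between the minima at the two ends of the path, in electronic energy at ωB97M-V/def2-TZVP//B3LYP-D3(BJ)/def2-SVP in the gas phase. It also has a reaction energy that comes to -13.7 kcal/mol between the minima at the two ends of the path, in electronic energy at B3LYP-D3(BJ)/def2-SVP in the gas phase. The calculation reports a reaction energy that comes to -0.1 kcal/mol between the separate, relaxed molecules of the two sides, in electronic energy at ωB97M-V/def2-TZVP//B3LYP-D3(BJ)/def2-SVP in the gas phase. The blind forecast of 4.0 kcal/mol for the reaction energy in electronic energy between the separate, relaxed molecules of the two sides at ωB97M-V/def2-TZVP//B3LYP-D3(BJ)/def2-SVP in the gas phase lies 4.1 kcal/mol over the calculated value.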